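`C1CCC([c:6]2[n:3][n:2][cH:11][n:9][n:10]2)C1.CO[C:8]#[CH:4]`

A cyclopentyl group sits on C6 of the six-membered ring in `C1CCC([c:6]2[n:3][n:2][cH:11][n:9][n:10]2)C1`, and a hydrogen sits on C11, the carbon across that ring from it. Each of these two carbons has two ring nitrogens as neighbours: N3 and N10 at C6, N2 and N9 at C11. The ring holds four nitrogens and two carbons. In `CO[C:8]#[CH:4]` a methoxy group sits on C8 of the triple bond, and a hydrogen sits on C4. The product side is `CO[C:8]1=[CH:4][C@H:11]2[N:2]=[N:3][C@:6]1(C1CCCC1)[N:10]=[N:9]2`.

The step drawn here, read from left to right, is a Diels-Alder reaction of an azine with an alkyne.

Which atoms are newly joined? C11-C4 forms, between the ring carbon that bears hydrogen and the alkyne carbon that bears hydrogen. C6-C8 forms, between the ring carbon that bears the cyclopentyl group and the alkyne carbon that bears the methoxy group. No link between two atoms is gone on the product side.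

What becomes of the bonds between atoms that stay linked? C4-C8 drops to a double bond. N2-N3 rises to a double bond, and N9-N10 rises to a double bond. C11-N2, C11-N9, N3-C6 and N10-C6 each drop to a single bond.

What shape does the product have as drawn? C6 and C11 are the bridgeheads of a bicyclic cage with three bridges of two atoms each: one of carbon, C8 and C4, and two of nitrogen, N3 and N2, N10 and N9. Any two bridges make up a six-membered ring with the bridgeheads, and both bridgeheads are drawn as stereocentres.

The two levels differ in how the energy is computed, not in the structures: the geometries are those of B3LYP-D3(BJ)/def2-SVP; the comparison is of electronic energies in the gas phase; by reaction energy is meant the difference between the separate, relaxed molecules of the two sides. The reaction energy of this step is -40.0 kcal/mol at B3LYP/def2-SVP, -49.2 kcal/mol at B3LYP-D3(BJ)/def2-SVP: the reaction energy shifts by -9.2 kcal/mol. Over 182 counted steps of this class, the shift has its median at -8.8 kcal/mol; -11.0 kcal/mol to -6.9 kcal/mol holds eight of ten; this step, one of those counted, lies inside that span. For a further step in this class, its reaction energy at B3LYP/def2-SVP less 8.8 kcal/mol stands for the one at B3LYP-D3(BJ)/def2-SVP, usually to within 2.2 kcal/mol, that span's farthest reach from its median; that margin is on the change of level alone. For this step the rule yields -40.0 kcal/mol less 8.8 kcal/mol, that is -48.8 kcal/mol, against -49.2 kcal/mol at B3LYP-D3(BJ)/def2-SVP, 0.4 kcal/mol away, inside the margin; the rule aside, 9.2 kcal/mol separates the value at B3LYP/def2-SVP from the value at B3LYP-D3(BJ)/def2-SVP.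

How often such an estimate holds was counted on some computed cases of the class; for further cases it may hold less often.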